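Student: When people quote "the barrier" of a step like this one, which number do they mean?

Tutor: Start with what has to be made and broken in `C[O:2][C:3]Cl.COC[SiH3:9]>>COC[SiH2:9][C@@H:3](Cl)[O:2]C`: C3-Si9 forms, C3-H9 forms, and Si9-H9 breaks. The step drawn here, read from left to right, is an insertion of a singlet carbene into the Si-H bond of a hydrosilane. In the product, C3 carries the former H9, Si9, the chlorine and the methoxy oxygen O2.

Two questions are open now. How high does the saddle point of this step stand, and what becomes of that height as we change the kind of energy? And from which starting point do we count it?

We need one setting to begin with. The setting, unless another is named: electronic energy, ωB97M-V/def2-TZVP//B3LYP-D3(BJ)/def2-SVP, the gas phase, with a barrier measured from the separated molecules. In that setting, the step has a 9.0 kcal/mol barrier in electronic energy above the separated molecules at ωB97M-V/def2-TZVP//B3LYP-D3(BJ)/def2-SVP in the gas phase.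

Now let us climb the ladder of energies, one rung at a time, keeping the same saddle point and the same zero. Next on the ladder comes a 9.7 kcal/mol barrier in electronic energy with zero-point energy above the separated molecules at ωB97M-V/def2-TZVP//B3LYP-D3(BJ)/def2-SVP in the gas phase. Then comes a 9.3 kcal/mol barrier in enthalpy above the separated molecules at ωB97M-V/def2-TZVP//B3LYP-D3(BJ)/def2-SVP in the gas phase. The ladder continues with a 21.4 kcal/mol barrier in free energy (harmonic, 1 atm) above the separated molecules at ωB97M-V/def2-TZVP//B3LYP-D3(BJ)/def2-SVP in the gas phase.

The treatment of low modes after Grimme gives each vibration an entropy between that of a harmonic oscillator and that of a free rotor, nearer the rotor the softer the vibration, while zero-point energy and enthalpy stay harmonic. That treatment yields a 22.4 kcal/mol barrier in free energy (low modes after Grimme, 1 atm) above the separated molecules at ωB97M-V/def2-TZVP//B3LYP-D3(BJ)/def2-SVP in the gas phase.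

The last rung is the standard state. The harmonic treatment now has a 19.5 kcal/mol barrier in free energy (harmonic, 1 M) above the separated molecules at ωB97M-V/def2-TZVP//B3LYP-D3(BJ)/def2-SVP in the gas phase. The treatment after Grimme has a 20.5 kcal/mol barrier in free energy (low modes after Grimme, 1 M) above the separated molecules at ωB97M-V/def2-TZVP//B3LYP-D3(BJ)/def2-SVP in the gas phase.

Up to here, every count began at the separated molecules. Two partners also form a complex, and that gives us a second zero. From that zero, the calculation shows a 14.7 kcal/mol barrier in electronic energy above the complex of the two partners at ωB97M-V/def2-TZVP//B3LYP-D3(BJ)/def2-SVP in the gas phase. Harmonic free energy from the same zero has a 16.0 kcal/mol barrier in free energy (harmonic, 1 atm) above the complex of the two partners at ωB97M-V/def2-TZVP//B3LYP-D3(BJ)/def2-SVP in the gas phase. The treatment after Grimme has a 15.5 kcal/mol barrier in free energy (low modes after Grimme, 1 M) above the complex of the two partners at ωB97M-V/def2-TZVP//B3LYP-D3(BJ)/def2-SVP in the gas phase.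

Last, let us look at where the step leads. The path has a reaction energy that comes to -55.4 kcal/mol in electronic energy between the minima at the two ends of the path at ωB97M-V/def2-TZVP//B3LYP-D3(BJ)/def2-SVP in the gas phase. The step shows a reaction energy that comes to -53.9 kcal/mol in electronic energy between the minima at the two ends of the path at B3LYP-D3(BJ)/def2-SVP in the gas phase.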